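How far along its path does the saddle point of the step `O=[C:1]1[O:7][C@@H:11]2[CH:3]=[CH:10][C@@:2]1(C(F)(F)F)[C:6](CO)=[CH:4]2>>O=[C:1]=[O:7].OC[c:6]1[c:2](C(F)(F)F)[cH:10][cH:3][cH:11][cH:4]1` lie, and where does that place the step among others of its class?

The bonds to account for are C2-C1 and C11-O7: both break, and no new bond forms between atoms that were apart in the reactant. The reactant `O=[C:1]1[O:7][C@@H:11]2[CH:3]=[CH:10][C@@:2]1(C(F)(F)F)[C:6](CO)=[CH:4]2` is a bicyclic cyclic ester. C2 and C11 are its two bridgeheads, and three bridges of two atoms each run between them: C1 and O7, C10 and C3, C6 and C4. C1 is a carbonyl carbon, and O7 is the ester oxygen of the ring. The products are `O=[C:1]=[O:7]`, carbon dioxide, built from C1, O7 and the carbonyl oxygen, and `OC[c:6]1[cH:4][cH:11][cH:3][cH:10][c:2]1C(F)(F)F`, whose benzene ring is made of C2, C10, C3, C11, C4 and C6. As drawn, from left to right, this step is a retro-Diels-Alder loss of carbon dioxide from the bicyclic adduct of a 2-pyrone and an alkyne.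

Cutting C2-C1 and C11-O7 takes the ester bridge out as one molecule. In that molecule O7-C1 rises to a double bond, and C1 keeps its carbonyl oxygen. In the six-membered carbon ring left behind, C10-C3 and C6-C4 are the double bonds of the reactant. C2-C10, C2-C6, C3-C11 and C11-C4 are drawn single there, and each gains double-bond character as the benzene ring arises.

Now the groups at these atoms. C2 carries no hydrogen: its four neighbours are C1, C10, C6 and the carbon of the trifluoromethyl group. C11, the other bridgehead, carries one hydrogen, and its remaining neighbours are O7, C3 and C4. C6, next to C2, bears the hydroxymethyl group, and the hydroxyl of that group stays untouched in the step. C10, C3 and C4 each carry one hydrogen. The ester bridge bears nothing beyond the carbonyl oxygen on C1. Read around the product ring from C2, the substituents are the trifluoromethyl group on C2, hydrogen on C10, C3, C11 and C4, and the hydroxymethyl group on C6, so the two groups stand on neighbouring ring carbons.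

Counted from the minimum at the reactant end of the path, the energies are electronic, at B3LYP-D3(BJ)/def2-SVP in the gas phase; how far a bond has come is measured by the share made of its change in Wiberg bond order from end to end of the path. 13.8 kcal/mol is the barrier, -54.7 kcal/mol the reaction energy. The saddle point has C2-C1 at 1.79 Å (bond order 0.61) and C11-O7 at 1.91 Å (bond order 0.45). At the saddle point the two breaking bonds have come 40% of their way on the mean; its class, 372 steps computed alike, has a median of 39%, with eight of ten from 36% to 41%: this step lies at the upper edge of that span, within a point of its end. These steps split at their median reaction energy, -53.4 kcal/mol: the more downhill half has its saddle points at a median of 39%, the other half at 39%: within a point of each other: in this class the two halves do not part; this step is of the more downhill half. Beside two other classes computed alike, from the most downhill on, each with its median reaction energy and the median of how far the bonds have come at its saddle points: this step's own class, 372 steps: -53.4 kcal/mol, 39%; 37 steps of the kind a [2+2] cycloaddition of two ketenes to a cyclobutane-1,3-dione: -27.5 kcal/mol, 39%; 220 steps of the kind an ester pyrolysis (syn elimination of an acid from a carboxylic or carbonic ester): +8.8 kcal/mol, 53%. Of every 100 steps of this step's class 0 have the bond in C2-C1's place further along at the saddle point, 83 the one in C11-O7's place, and in 17 the two are level or no call can be made; in this step C11-O7 is the further along. Eight of ten or more of the steps of this step's class keep within 3 points of its median; allow for as much on a next step of the class.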